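`o1[cH:7][cH:2][cH:9][cH:3]1.N#C/[CH:8]=[CH:1]/C(F)(F)F`

Start with what sits on the reacting atoms. One alkene carbon, C8, carries the cyano group, and the other, C1, carries the trifluoromethyl group. Each of them keeps one hydrogen. In furan, C7 and C3 are the two carbons next to the ring oxygen, and C2 and C9 are the two carbons between them. The step as drawn is `o1[cH:7][cH:2][cH:9][cH:3]1.N#C/[CH:8]=[CH:1]/C(F)(F)F>>N#C[C@H:8]1[C@@H:7]2O[C@@H:3]([CH:9]=[CH:2]2)[C@@H:1]1C(F)(F)F`.

As drawn, from left to right, this step is a Diels-Alder reaction.

C7-C8 forms and C3-C1 forms. C8-C1 drops to a single bond, C7-C2 drops to a single bond, C9-C3 drops to a single bond, and C2-C9 rises to a double bond. The product has a six-membered carbon ring with the oxygen bridging across it.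

From the structures alone, the forecaster reasoned that the cyano and trifluoromethyl groups should pull electron density from the alkene and make the new bonds easier to form. It argued that furan should resist because its ring stabilization must be given up. The forecaster judged the barrier by weighing that help against furan's cost. It expected the change of pi bonds into two sigma bonds to release energy. It reasoned that the lost ring stabilization and the oxygen bridge should cut that release.

Now for the calculation. The saddle point it describes is the endo one, with the cyano group as the reference group, and its reacting atoms form a ring of six atoms. To put numbers on this step, unless something else is named, an energy here is an electronic energy at ωB97M-V/def2-TZVP on geometries from B3LYP-D3(BJ)/def2-SVP in the gas phase, and a barrier is counted from the separated molecules. The climb to that saddle point comes out as a barrier of 15.3 kcal/mol in electronic energy above the separated molecules at ωB97M-V/def2-TZVP//B3LYP-D3(BJ)/def2-SVP in the gas phase.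

The blind forecast of 21.0 kcal/mol for the barrier in electronic energy above the separated molecules at ωB97M-V/def2-TZVP//B3LYP-D3(BJ)/def2-SVP in the gas phase came out 5.7 kcal/mol too high.

The bare electronic energy is only the start of the ladder. Next comes a barrier of 16.6 kcal/mol in electronic energy with zero-point energy above the separated molecules at ωB97M-V/def2-TZVP//B3LYP-D3(BJ)/def2-SVP in the gas phase. The rung after that is a barrier of 15.9 kcal/mol in enthalpy above the separated molecules at ωB97M-V/def2-TZVP//B3LYP-D3(BJ)/def2-SVP in the gas phase. Then the chemist reaches a barrier of 29.7 kcal/mol in free energy (harmonic, 1 atm) above the separated molecules at ωB97M-V/def2-TZVP//B3LYP-D3(BJ)/def2-SVP in the gas phase. Put as a shift, going from electronic energy to free energy (harmonic, 1 atm) at B3LYP-D3(BJ)/def2-SVP in the gas phase raises the barrier, counted from the separated molecules, by 14.4 kcal/mol. A different handling of the low modes gives a barrier of 30.1 kcal/mol in free energy (low modes after Grimme, 1 atm) above the separated molecules at ωB97M-V/def2-TZVP//B3LYP-D3(BJ)/def2-SVP in the gas phase.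

The standard state of a free energy for dissolved molecules is the fixed concentration at which each species is taken to stand. On that footing the harmonic treatment gives a barrier of 27.8 kcal/mol in free energy (harmonic, 1 M) above the separated molecules at ωB97M-V/def2-TZVP//B3LYP-D3(BJ)/def2-SVP in the gas phase. The low-mode treatment gives a barrier of 28.2 kcal/mol in free energy (low modes after Grimme, 1 M) above the separated molecules at ωB97M-V/def2-TZVP//B3LYP-D3(BJ)/def2-SVP in the gas phase.

Last comes where the step leads. The step ends with a reaction energy in electronic energy between the separate, relaxed molecules of the two sides at ωB97M-V/def2-TZVP//B3LYP-D3(BJ)/def2-SVP in the gas phase that comes to -17.7 kcal/mol.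

The blind forecast of -15.0 kcal/mol for the reaction energy in electronic energy between the separate, relaxed molecules of the two sides at ωB97M-V/def2-TZVP//B3LYP-D3(BJ)/def2-SVP in the gas phase came out 2.7 kcal/mol too high.

The path shows a reaction energy in electronic energy between the minima at the two ends of the path at ωB97M-V/def2-TZVP//B3LYP-D3(BJ)/def2-SVP in the gas phase that comes to -12.2 kcal/mol. The same pair shows a reaction energy in electronic energy between the minima at the two ends of the path at B3LYP-D3(BJ)/def2-SVP in the gas phase that comes to -5.4 kcal/mol.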